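A: Here is the step as drawn: `C([CH:3]=[CH2:4])N(c1c(C)ccc(-c2c(=O)n(CCO)ncc2)[c:8]1)C(C1[C@@H](CC(=O)N(C=1)C)c1ccc(cc1)F)=O>>c1(ccc(C)c2N(C[CH:3][CH2:4][c:8]12)C(C1[C@H](c2ccc(F)cc2)CC(N(C)C=1)=O)=O)-c1ccnn(CCO)c1=O`. C8 is the radical carbon of the aryl ring. One of its ring neighbours carries a six-membered ring with two adjacent nitrogens, and the other carries the amide nitrogen. That nitrogen also holds the carbonyl group and the allyl group. In the allyl group, C4 is the terminal alkene carbon and C3 is the inner one.

B: What has to change between the two sides?

A: C4-C8 forms, and C4-C3 drops to a single bond. As drawn, C3 bears the unpaired electron in the product.

B: Give the step its name.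

A: What happens here is an attack of an aryl radical on an allyl group that closes a six-membered ring.

B: How far apart are C4 and C8 in the transition state, and how far has the alkene bond stretched there?

A: The optimised transition state has C4-C8 at 2.32 Å at the transition state, beside C4-C3 of length 1.35 Å at the saddle point.

B: What do those two bonds measure on either side of that structure?

A: The alkene bond comes to a C4-C3 distance of 1.32 Å in the path's first minimum and a C4-C3 distance of 1.49 Å at the path's product end. The new bond comes to a C4-C8 distance of 1.51 Å at the path's end.

B: Now the energies. How high is the climb?

A: One word on the energies: counting starts at the reactant-side minimum, in gas-phase electronic energy. The source of energies and coordinates is OrbMol v2, a neural network potential. The climb comes out as a 5.1 kcal/mol barrier. The path was followed from one starting conformer.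

B: And where does the step finish?

A: The computation gives a reaction energy that comes to -40.7 kcal/mol between the minima at either end. The potential approximates ωB97M-V/def2-TZVPD.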